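Here is a step, `C[C:9](=O)[N:7](N)[C:2](N)=[O:5]>>C[C:9](=O)[O:5]/[C:2](N)=[N:7]/N`: which bonds does it make and break, and how far does its barrier depend on the calculation?

The steps classed with this one are steps that start from one molecule, taken from two public data sets and computed anew; they share one pattern of bonds with it: a carbon-oxygen bond forms, a carbon-nitrogen bond breaks, a carbon-nitrogen single bond becomes a double bond and a carbon-oxygen double bond becomes a single bond. For the class it counts which bonds change and which of them share an atom, nothing else in the molecule; no member has more than 10 non-hydrogen atoms.

C9-O5 forms and N7-C9 breaks: those are the bonds to be made and broken. The reactant is an open chain with N7 at its centre, and N7 bears three groups: an amino group, an acetyl group through C9, and a carbamoyl group through C2. C9 carries a methyl group and its own carbonyl oxygen. C2 carries an amino group and is doubly bonded to O5, the atom that takes up C9. In the transition state the reacting atoms form a ring of four atoms: C9, O5, C2 and N7. Across the step, N7-C2 rises to a double bond and C2-O5 drops to a single bond. The product is an isomer of the reactant, an open chain again. What is new in it is the acetyl group on O5, which now links C9 to C2, and the carbon-nitrogen double bond at C2, which bears its amino group beside O5 and N7; N7 is left with its amino group and C2.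

Electronic energies in the gas phase, barriers from the minimum at the reactant end of the path; both levels on geometries from B3LYP-D3(BJ)/def2-SVP. This step's barrier reads 44.8 kcal/mol at B3LYP-D3(BJ)/def2-SVP and 42.9 kcal/mol at ωB97M-V/def2-TZVP, a move by -1.9 kcal/mol. In its class, 122 steps computed alike, the same change comes to -1.3 kcal/mol in the median and to between -2.6 kcal/mol and +2.0 kcal/mol in eight of ten: this step lies inside that span. The class moves by -1.3 kcal/mol in the median, by less than its allowance; on a single step the median may help or not; for a next step of this class computed alike, add the class's median to its barrier at B3LYP-D3(BJ)/def2-SVP and allow 3.3 kcal/mol either way for the barrier at ωB97M-V/def2-TZVP: eight of ten or more of the counted steps lay inside. If nothing is added, this step's barrier at B3LYP-D3(BJ)/def2-SVP is 1.9 kcal/mol off the one at ωB97M-V/def2-TZVP; once the median is added the distance is 0.6 kcal/mol (the sum: 43.5 kcal/mol): within the allowance. This step is one of the 122 steps counted.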